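The step as drawn: `N(C(=O)Nc1ccc(F)c(Cl)c1)([C@@H]1CC[C@]2([C@H](C2)C1)c1cc(ccc1)C#N)CC[N:8]1C[C@@H](CC1)NC(C)=O.[CH3:9][Br:1]>>CC(=O)N[C@@H]1CC[N@@+:8](CCN(C(=O)Nc2ccc(F)c(Cl)c2)[C@@H]2CC[C@]3(c4cccc(C#N)c4)C[C@@H]3C2)([CH3:9])C1.[Br-:1]`. In the substrate N8 is a ring nitrogen bearing three carbons: two of the ring and one of a two-carbon chain that ties it to a urea nitrogen. An acetylamino group sits on a ring carbon one atom removed from N8. In the bromomethane C9 carries three hydrogens and Br1. In the product N8 bears four carbons and a formal positive charge, and Br1 stands apart as bromide. N8-C9 forms and C9-Br1 breaks. The step is a halide displacement at carbon by a tertiary amine.

A drawing holds no energy. A sceptic asks three things: what is the barrier, in which kind of energy, and counted from where? Throughout, the scale is gas-phase electronic energy, from the isolated molecules, if nothing else is said. The neural network potential OrbMol v2 yielded coordinates and energies.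

What is the bare figure? The saddle point of this step has a barrier that comes to 20.7 kcal/mol above the isolated molecules, in electronic energy. Is that the number to quote? Electronic energy is one kind among several, and the next thing to ask for is the free energy. The treatment of low modes after Grimme gives each vibration an entropy between that of a harmonic oscillator and that of a free rotor, closer to the rotor the softer the vibration, while zero-point energy and enthalpy stay harmonic. Free energy (low modes after Grimme, 298 K, 1 atm) instead of electronic energy lifts the barrier measured from the separate molecules by 13.5 kcal/mol. The step then stands at a barrier that comes to 34.2 kcal/mol above the separate molecules, in free energy. The path began from a single starting conformer.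

What about the zero? The separated molecules are one choice, and the two partners held in contact are the other. The electronic barrier is 2.9 kcal/mol higher from the two partners' complex than from the separate molecules. Written out, the saddle point then has a barrier that comes to 23.6 kcal/mol above the two partners' complex, in electronic energy. The free-energy counterpart is a barrier that comes to 27.4 kcal/mol above the complex of both partners, in free energy. The potential approximates ωB97M-V/def2-TZVPD.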